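At the reactant end of the path two separate molecules lie side by side, with every bond still as drawn. One is `C/[N+:1]([CH2-:2])=[CH:5]\C#N`, in which the positively charged N1 carries a methyl group and joins two carbon ends: C2, a methylene carbon drawn with the negative charge, and C5, which bears a hydrogen and the cyano group. The other is `C/[CH:4]=[CH:9]/[N+](=O)[O-]`, an alkene whose C4 holds a methyl group and whose C9 holds the nitro group. The product, `C[N:1]1[CH2:2][C@H:9]([N+](=O)[O-])[C@@H:4](C)[C@H:5]1C#N`, is a five-membered ring built from N1, C2, C9, C4 and C5.

Reading the two ends against each other gives the list of changes. C5-C4 forms and C2-C9 forms, and these two new bonds close the ring. C4-C9, drawn double in the alkene, drops to a single bond, and so does N1-C5, drawn double in the other partner. In the ring the formal charges on N1 and C2 are gone. The transition state that was located is the exo one, and the discussion is limited to it.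

Three things are open. How high is the barrier? Where along the path does the transition state lie? And how far has each of the two new carbon-carbon bonds come at a given point of the path?

Two conventions are needed to follow the path. For the energies, unless something else is named, an energy here is an electronic energy at B3LYP-D3(BJ)/def2-SVP in the gas phase, and a barrier is counted from the complex of the two partners. For the bonds, the bond orders are of Wiberg's kind, in the IAO basis.

The place to look at the start is the pair of gaps between the partners, from C5 to C4 and from C2 to C9. In the calculation, 3% into the stretch of the path in which the bonds change, the electronic energy at B3LYP-D3(BJ)/def2-SVP in the gas phase stands at 0.9 kcal/mol above the complex of the two partners; C5-C4 is 2.67 Å long (bond order 0.11), C2-C9 is 2.85 Å long (0.07).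

The next matter is the top of the profile. The computed path has a barrier of 3.0 kcal/mol in electronic energy above the complex of the two partners at B3LYP-D3(BJ)/def2-SVP in the gas phase. A single-point energy on the same geometries yields a barrier of 3.7 kcal/mol in electronic energy above the complex of the two partners at ωB97M-V/def2-TZVP//B3LYP-D3(BJ)/def2-SVP in the gas phase. As to its position, the transition state lies at 34% of the stretch of the path in which the bonds change, and judged by how far the bond changes have come, the transition state is early. At that point of the path the two gaps can be inspected again: 34% into the stretch of the path in which the bonds change, the electronic energy at B3LYP-D3(BJ)/def2-SVP in the gas phase stands at 3.0 kcal/mol above the complex of the two partners; C5-C4 is 2.28 Å long (bond order 0.32), C2-C9 is 2.55 Å long (0.20).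

What of the course of each new bond on its own? For the bond at the cyano-bearing carbon, C5-C4 is half changed at 47% of the stretch of the path in which the bonds change. For the bond at the methylene carbon, C2-C9 is half changed at 62% of that stretch. On the overall form of the profile, the path has a single stage.

What remains is the product side of the saddle point, where the ring atoms are the thing to examine, again through the two new bonds and the energy. Here 74% into the stretch of the path in which the bonds change, the electronic energy at B3LYP-D3(BJ)/def2-SVP in the gas phase stands at 13.6 kcal/mol below the complex of the two partners; C5-C4 is 1.76 Å long (bond order 0.81), C2-C9 is 2.09 Å long (0.62).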